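The cyclobutyl member: `C[C@H:5]1[CH:3]=[C:8](C2CCC2)[CH2:6][S:4]1(=O)=O>>C/[CH:5]=[CH:3]/[C:8](C1CCC1)=[CH2:6].O=[S:4]=O`. The tert-butyl member: `CC(C)(C)[C:8]1=[CH:3][C@H:5](C)[S:4](=O)(=O)[CH2:6]1>>CC(C)(C)[C:8](/[CH:3]=[CH:5]/C)=[CH2:6].O=[S:4]=O`. Read from left to right, both reactions drawn here are of one class: each is a cheletropic loss of sulfur dioxide from a 3-sulfolene to a diene.

The single change between the two structures is the group on C8: a cyclobutyl group in the cyclobutyl member, a tert-butyl group in the tert-butyl member. Each reactant is a five-membered ring of one sulfur atom and four carbon atoms. Around the ring run S4, C5, C3, C8 and C6, and S4 carries two doubly bonded oxygen atoms. C5 bears a methyl group and a hydrogen atom, C6 is a methylene carbon, and C3 and C8 share the ring's carbon-carbon double bond. In both members the same bonds change. C5-S4 and C6-S4 break, and S4 leaves with its two oxygen atoms as sulfur dioxide. C5-C3 rises to a double bond, C8-C6 rises to a double bond, and C3-C8 drops to a single bond. The changed group sits on C8, an atom with no bond to S4; C8 stands next to C6, one of the two carbons bonded to S4, and C3-C8 and C8-C6 are both its own bonds. The carbon product is an open-chain diene running C5, C3, C8, C6, with the methyl group on C5, the changed group on C8 and a terminal methylene at C6.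

Every barrier below is an electronic energy at B3LYP-D3(BJ)/def2-SVP; one set of geometries, from the gas phase, serves both media; the two barriers have one kind of zero: the reactant at its lowest located minimum; gaps of 1.0 kcal/mol or less are left uncalled. The cyclobutyl member comes to a barrier of 19.7 kcal/mol in the gas phase, the tert-butyl member to one of 20.5 kcal/mol: 0.8 kcal/mol apart, and so too close to call. In a conductor-like polarizable continuum model of acetonitrile one finds a barrier of 20.1 kcal/mol for the cyclobutyl member and of 21.3 kcal/mol for the tert-butyl member; the cyclobutyl member's is the lower by 1.2 kcal/mol. With the change of medium the cyclobutyl member's barrier moves by +0.4 kcal/mol and the tert-butyl member's by +0.8 kcal/mol: the gap (the tert-butyl member's barrier less the cyclobutyl member's) goes from +0.8 kcal/mol to +1.2 kcal/mol and so moves by 0.4 kcal/mol. For the 397 pairs counted in this class, which 293 reactions make up, the sizes of the moves have these medians: 0.9 kcal/mol for a barrier, 0.7 kcal/mol for a gap; for eight of ten gaps the move is 1.5 kcal/mol or less; the order that is called in the gas phase, in 225 pairs, stands in the conductor-like model of acetonitrile in 173, is turned round in 1 and is too close to call in 51; the count holds this pair too. For a further pair of this class, what the gap is in the gas phase serves as the estimate in the conductor-like model of acetonitrile, and 1.5 kcal/mol is what eight of ten keep within; against a gap's 0.7 kcal/mol, a barrier's own median move is 0.9 kcal/mol: more, but not twice as much; what is counted is how the change of medium carries through a pair, not the error of the continuum model. This pair's gap moves by 0.4 kcal/mol, within the 1.5 kcal/mol that eight of ten keep; the order of the two is too close to call in the gas phase and called in the conductor-like model of acetonitrile, with the cyclobutyl member the lower.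

How often such an estimate holds was counted on some computed cases of the class; for further cases it may hold less often.

Outside that comparison, on the same geometries, the more reliable ωB97M-V/def2-TZVP gives gas-phase barriers of 34.5 kcal/mol for the cyclobutyl member and 34.4 kcal/mol for the tert-butyl member.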